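Take a look at the two molecules on the board before you think about any energy. Here is the azide, `N#Cc1cccc([N:9]=[N+:2]=[N-:5])c1`. N9 carries the aryl ring, and that ring has a cyano group on it. N2 stands in the middle of the nitrogen chain, and N5 at its end carries no substituent at all. Now the alkene, `C[Se][CH:8]=[CH2:7]`. C8 carries the methylselanyl group and one hydrogen, and C7 is a plain methylene end.

What can these two make? Each end of the azide can bond to either end of the alkene, and either way the atoms N9, N2, N5, C7 and C8 close a five-membered ring. There are two ways to line them up, and you should write both down. The path called substituted carbon at terminal nitrogen is `N#Cc1cccc([N:9]=[N+:2]=[N-:5])c1.C[Se][CH:8]=[CH2:7]>>C[Se][C@H:8]1[N:5]=[N:2][N:9](c2cccc(C#N)c2)[CH2:7]1`. Here N9-C7 forms and N5-C8 forms, and in the ring C7 stands between C8 and N9. The path called substituted carbon at substituted nitrogen is `N#Cc1cccc([N:9]=[N+:2]=[N-:5])c1.C[Se][CH:8]=[CH2:7]>>C[Se][C@@H:8]1[N:9](c2cccc(C#N)c2)[N:2]=[N:5][CH2:7]1`. Here N9-C8 forms and N5-C7 forms, and the carbon with the selenium group is bonded directly to the nitrogen with the aryl ring. In both drawings C7-C8 drops to a single bond, and N9-N2 drops to a single bond as well.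

What would the drawing alone lead you to expect? The forecaster reasoned that the lone pair on selenium would push density into the double bond and make C7 the nucleophilic end. It thought that C8 could best carry positive charge. The forecaster reasoned that the aryl ring with its cyano group would withdraw density from N9, and so mistook that end for the electrophilic one, which in an azide is the terminal nitrogen. It thought that N5 would keep lone-pair character, and mistook it for the nucleophilic end of the azide, which is the substituted nitrogen. From that premise, the forecaster reasoned that C7 should pair with N9 and that C8 should go to N5. On the same mistaken premise, it judged that the rival pairing would be mismatched in polarity. The forecaster expected that the substituted carbon at terminal nitrogen path would have the lower barrier, and it guessed how wide the gap would be.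

Here the level is ωB97M-V/def2-TZVP//B3LYP-D3(BJ)/def2-SVP in the gas phase, energies are told in electronic energy and a barrier is measured from the separated molecules, save where something else is named. The blind forecast that the substituted carbon at terminal nitrogen path would have the lower barrier does not hold: the barrier in electronic energy above the separated molecules at ωB97M-V/def2-TZVP//B3LYP-D3(BJ)/def2-SVP in the gas phase on the substituted carbon at terminal nitrogen path, 20.9 kcal/mol, is higher than that on the substituted carbon at substituted nitrogen path, 19.1 kcal/mol. As for the width of the gap, the blind forecast of 4.0 kcal/mol for the gap by which the substituted carbon at terminal nitrogen path would lie below the other, both barriers taken in electronic energy above the separated molecules at ωB97M-V/def2-TZVP//B3LYP-D3(BJ)/def2-SVP in the gas phase, came out 5.8 kcal/mol too large.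

Now follow each path from the separated molecules up to its saddle point. At each transition state the reacting atoms form a ring of five atoms. The bond orders are of Wiberg's kind, in the IAO basis and the charges are IAO charges, at B3LYP-D3(BJ)/def2-SVP. How far have the new bonds come? N9-C7 has covered 35% of the way to its product bond order at the transition state of the substituted carbon at terminal nitrogen path, and N5-C8 has covered 35% of the way to its product bond order. Turn to the rival path. N9-C8 has covered 26% of the way to its product bond order at the transition state of the substituted carbon at substituted nitrogen path, and N5-C7 has covered 42% of the way to its product bond order. At the transition state of the substituted carbon at substituted nitrogen path, N5-C7 is further along than N9-C8. And where on the path do the saddle points stand? The transition state is early in both paths.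

Put the two paths side by side. The substituted carbon at substituted nitrogen path is favoured over the substituted carbon at terminal nitrogen path, of the paths computed. In numbers, the barrier in electronic energy above the separated molecules at ωB97M-V/def2-TZVP//B3LYP-D3(BJ)/def2-SVP in the gas phase of the substituted carbon at substituted nitrogen path lies 1.8 kcal/mol below that of the substituted carbon at terminal nitrogen path. The geometries come from a second level, so what does that level give by itself? The barrier in electronic energy above the separated molecules at B3LYP-D3(BJ)/def2-SVP in the gas phase on the substituted carbon at terminal nitrogen path, 14.7 kcal/mol, is higher than that on the substituted carbon at substituted nitrogen path, 11.8 kcal/mol. What about the two products? The reaction energy in electronic energy between the separate, relaxed molecules of the two sides at ωB97M-V/def2-TZVP//B3LYP-D3(BJ)/def2-SVP in the gas phase on the substituted carbon at substituted nitrogen path, -32.5 kcal/mol, is lower than that on the substituted carbon at terminal nitrogen path, -31.4 kcal/mol.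

Go back to the saddle points and ask what charge the two azide ends carry there. The charge on N5 at the transition state of the substituted carbon at terminal nitrogen path, -0.15 e, and that at the transition state of the substituted carbon at substituted nitrogen path, -0.15 e, are about the same. The charge on N9 at the transition state of the substituted carbon at terminal nitrogen path, -0.17 e, is more positive than that at the transition state of the substituted carbon at substituted nitrogen path, -0.21 e. Does the charge on N9 at the transition state go along with the barrier in this pair? In this pair the lower barrier in electronic energy above the separated molecules at ωB97M-V/def2-TZVP//B3LYP-D3(BJ)/def2-SVP in the gas phase goes with the more negative charge on N9 at the transition state.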